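In the reaction `C[CH:4]=[N+:2]=[N-:6].C[C:3]#[C:1]c1ncco1>>C[C@@H:4]1[N:2]=[N:6][C:3](C)=[C:1]1c1ncco1`, a methyl group and one hydrogen sit on the diazo carbon C4, a methyl group sits on the alkyne carbon C3, and an oxazole ring sits on the alkyne carbon C1, attached through the ring carbon that stands between its nitrogen and its oxygen. The step drawn here, read from left to right, is a 1,3-dipolar cycloaddition of a diazo compound to an alkyne. The diazo unit runs from C4 through N2 to the terminal nitrogen N6, with a formal positive charge on N2 and a formal negative charge on N6, and a triple bond joins C1 to C3. Two bonds form: C4-C1 and N6-C3. C4-N2 drops to a single bond, and C1-C3 drops to a double bond. The product contains a new five-membered ring of C4, N2, N6, C3 and C1. In that ring, C4 is a stereocentre bearing its methyl group and hydrogen, C3 bears its methyl group, C1 bears the oxazole ring, and N2 and N6 carry no formal charge. Geometries from B3LYP-D3(BJ)/def2-SVP; on them electronic energies in the gas phase, barriers from the complex of the two partners. 13.9 kcal/mol at B3LYP-D3(BJ)/def2-SVP, 14.6 kcal/mol at B3LYP-D3(BJ)/def2-TZVP: this step's barrier moves by +0.7 kcal/mol between the two. The class's own record, 54 steps computed alike: a median move of +0.7 kcal/mol, eight of ten from 0.0 kcal/mol to +1.2 kcal/mol: this step lies inside that span. Take the barrier at B3LYP-D3(BJ)/def2-SVP of a next step computed alike and add the median of its class; the barrier at B3LYP-D3(BJ)/def2-TZVP should lie within 0.7 kcal/mol of that: the sum lay that near in eight of ten or more of the steps counted. This step's own barriers, 13.9 kcal/mol at B3LYP-D3(BJ)/def2-SVP and 14.6 kcal/mol at B3LYP-D3(BJ)/def2-TZVP, differ by 0.7 kcal/mol; the sum comes to 14.6 kcal/mol with the median, 0.0 kcal/mol away: within the allowance. This step belongs to the 54 steps counted.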